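`NC(=O)C[C:1]([N:5]=[CH2:2])=[CH2:3]`

Student: How far does the barrier of this ring closure move when the level of theory is changed?

Tutor: Let us begin with the bonds. C3-N5 forms, and that is the one bond the drawing adds; no bond is broken outright. In the reactant `NC(=O)C[C:1]([N:5]=[CH2:2])=[CH2:3]` the carbon C1 carries three things: the methylene end C3 through a double bond, the nitrogen N5, and the chain that leads to the amide group. N5 in turn is doubly bonded to the methylene carbon C2. In the product `NC(=O)C[C-:1]1[N+:5](=[CH2:2])[CH2:3]1` the nitrogen holds C3 as well. C1-C3 drops to a single bond. The drawing then puts a positive formal charge on N5 and a negative one on C1, while the amide chain is left as it was. At the saddle point the reacting atoms C1, C3 and N5 form a ring of three atoms.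

The saddle point and the minima on both sides of it were optimised at B3LYP-D3(BJ)/def2-SVP, and each of the other levels is a single point on those geometries. Two questions are open. How high is the climb to the saddle point at each level? And how many kilocalories per mole separate the other levels from the geometry's own?

A convention comes before any energy: energies are given in electronic energy at B3LYP-D3(BJ)/def2-SVP in the gas phase, unless something else is named, and a barrier is counted from the minimum at the reactant end of the path.

For the climb itself, the calculation gives this result: with the saddle point and the minima on both sides kept as optimised at B3LYP-D3(BJ)/def2-SVP, the barrier in electronic energy above the minimum at the reactant end of the path in the gas phase comes to 66.8 kcal/mol at M06-2X/def2-TZVP, 68.7 kcal/mol at ωB97M-V/def2-TZVP and 64.8 kcal/mol at B3LYP-D3(BJ)/def2-SVP.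

Next come the energies of the product side. The geometry's own level gives a reaction energy of 53.4 kcal/mol in electronic energy between the minima at the two ends of the path at B3LYP-D3(BJ)/def2-SVP in the gas phase. The calculation with the next functional gives a reaction energy of 53.6 kcal/mol in electronic energy between the minima at the two ends of the path at M06-2X/def2-TZVP//B3LYP-D3(BJ)/def2-SVP in the gas phase. With the remaining functional it gives a reaction energy of 57.6 kcal/mol in electronic energy between the minima at the two ends of the path at ωB97M-V/def2-TZVP//B3LYP-D3(BJ)/def2-SVP in the gas phase.

Now the shifts of the barrier, in the same order of levels. According to the calculation, going from B3LYP-D3(BJ)/def2-SVP to M06-2X/def2-TZVP//B3LYP-D3(BJ)/def2-SVP, in electronic energy in the gas phase, raises the barrier, counted from the minimum at the reactant end of the path, by 2.0 kcal/mol. Likewise, going from B3LYP-D3(BJ)/def2-SVP to ωB97M-V/def2-TZVP//B3LYP-D3(BJ)/def2-SVP, in electronic energy in the gas phase, raises the barrier, counted from the minimum at the reactant end of the path, by 3.9 kcal/mol.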